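What happens to the bonds in the step `c1ccc(-[n:2]2[n:4][n:1][c:8](-c3ccoc3)[n:9]2)cc1>>c1ccc([N-:2][N+:9]#[C:8]c2ccoc2)cc1.[N:4]#[N:1]`, and how high is its barrier?

Start with what sits on the ring of the reactant, `c1ccc(-[n:2]2[n:4][n:1][c:8](-c3ccoc3)[n:9]2)cc1`. N2 carries a phenyl group, and C8, the ring's single carbon, carries a furan ring, attached through a furan carbon that stands one atom removed from the furan oxygen. N4, N1 and N9 carry no substituent. The ring has five atoms, four nitrogens and one carbon, in the order N2, N4, N1, C8, N9, and N9 closes back onto N2. N9 therefore stands between the two substituted ring atoms, while N4 is bonded to N2 and N1 to C8. On the right of the arrow stand two molecules, `C(#[N+][N-]c1ccccc1)c1ccoc1` and `N#N`.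

The step drawn here, read from left to right, is a loss of dinitrogen from a 2-substituted tetrazole to a nitrile imine.

Two ring bonds break, C8-N1 and N2-N4. These are the two bonds that tie the pair N4 and N1 to the rest of the ring, and that pair leaves as dinitrogen, its atoms joined by a triple bond. The ring is gone from the product that bears the phenyl group, an open chain of N2, N9 and C8. New in that chain is the triple bond between C8 and N9, with a formal positive charge on N9. N2 now bears the phenyl group, a single bond to N9 and a formal negative charge, and C8 bears the furan ring and the triple bond.

Geometries from B3LYP-D3(BJ)/def2-SVP; on them electronic energies in the gas phase, barriers from the reactant at its lowest located minimum.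

At B3LYP-D3(BJ)/def2-SVP this step's barrier is 39.0 kcal/mol, at ωB97M-V/def2-TZVP 47.4 kcal/mol: a move by +8.4 kcal/mol.

The median move among 274 steps of its class computed alike is +7.9 kcal/mol; the middle eight tenths reach from +7.0 kcal/mol to +9.0 kcal/mol: this step lies inside that span.

The barrier at B3LYP-D3(BJ)/def2-SVP with the class's median added came within 1.1 kcal/mol of the barrier at ωB97M-V/def2-TZVP in eight of ten or more of these steps: allow for as much on a next step of the class.

With nothing added this step's barriers at B3LYP-D3(BJ)/def2-SVP and at ωB97M-V/def2-TZVP lie 8.4 kcal/mol apart; counting the median in, the sum is 46.9 kcal/mol, the distance 0.5 kcal/mol: within the allowance.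

This step is one of the 274 steps counted.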